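`C[C:6](=[O:7])[C@H:2](c1ccncc1)[SiH3:9]>>C/[C:6]([O:7][SiH3:9])=[CH:2]/c1ccncc1`

`C[C:6](=[O:7])[C@@H:2](c1ccoc1)[SiH3:9]>>C/[C:6]([O:7][SiH3:9])=[CH:2]/c1ccoc1`

The two reactions shown share their class: either one, taken from left to right as drawn, is a 1,3-shift of a silyl group from carbon to oxygen.

Four atoms carry the bond changes in both members: C2, C6, O7 and Si9. The left-hand side of each member is a methyl ketone: C6 carries the methyl group, is double-bonded to O7 and is singly bonded to C2, and C2 bears one hydrogen, the silyl group with Si9, and a ring. The right-hand side of each member is the silyl enol ether of that ketone: Si9 stands on O7, and a double bond joins C2 and C6. In both members Si9-O7 forms and Si9-C2 breaks; C2-C6 rises to a double bond and C6-O7 drops to a single bond. The one group that is changed is the ring on C2. In the 4-pyridyl member it is a six-membered ring with one nitrogen atom, bonded to C2 through the carbon opposite that nitrogen. In the 3-furyl member it is a five-membered ring with one oxygen atom, bonded to C2 through a carbon that is not adjacent to that oxygen. On the left-hand side the ring stands on C2, the atom that holds Si9; on the right-hand side it stands on C2 as one end of the double bond to C6. On both sides it is therefore directly on an atom whose bonds change and next to C6, and ring carbons lie between C2 and the nitrogen or oxygen atom of the ring.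

Either member's reaction energy is a difference between the reactant and the product, each at its lowest located minimum: right-hand side less left-hand side; which member has the lower, that is the more negative, reaction energy is said only for differences above 1.0 kcal/mol; reactants and products keep the structures optimised at B3LYP-D3(BJ)/def2-SVP, at whichever level their energy is computed; what is compared throughout is the electronic reaction energy in the gas phase.

At M06-2X/def2-TZVP the 4-pyridyl member shows a reaction energy of -13.9 kcal/mol, the 3-furyl member one of -15.0 kcal/mol; the two differ by 1.1 kcal/mol, with the 3-furyl member the lower.

The reaction energies at ωB97M-V/def2-TZVP are -10.1 kcal/mol (the 4-pyridyl member) and -11.1 kcal/mol (the 3-furyl member); the two differ by 1.0 kcal/mol: too close to call.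

The 3-furyl member's reaction energy less the 4-pyridyl member's equals the energy of an exchange on paper, in which the 3-furyl member's reaction runs forwards and the 4-pyridyl member's backwards.

Putting ωB97M-V/def2-TZVP in place of M06-2X/def2-TZVP shifts the 4-pyridyl member's reaction energy by +3.8 kcal/mol and the 3-furyl member's by +3.9 kcal/mol; that takes the difference from -1.1 kcal/mol to -1.0 kcal/mol: a change of 0.1 kcal/mol.

For this class the count runs over 196 pairs, which draw on 185 reactions: this change of level shifts a reaction energy by 3.0 kcal/mol and the difference within a pair by 0.3 kcal/mol, median sizes; in eight pairs out of ten the difference changes by at most 0.6 kcal/mol; ranking is possible at M06-2X/def2-TZVP for 144 pairs: at ωB97M-V/def2-TZVP the ranking comes out the same in 134, opposite in none, too close to call in 10; this pair is part of that count.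

Looking ahead to the next pair of this class, take the difference as it stands at M06-2X/def2-TZVP and use that value at ωB97M-V/def2-TZVP: eight pairs out of ten stay within 0.6 kcal/mol; the lower member stays the lower in 134 of 144 pairs that can be ranked; one reaction energy alone shifts by 3.0 kcal/mol in the median, at least double the 0.3 kcal/mol of a difference; the accuracy of either level is not what these counts test.

This pair's own difference changes by 0.1 kcal/mol between the two settings, within the rule's 0.6 kcal/mol; the 3-furyl member lies lower at M06-2X/def2-TZVP, while at ωB97M-V/def2-TZVP no lower member can be named.

How often such an estimate holds was counted on some computed cases of the class; for further cases it may hold less often.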